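Exam question: how does the step `C1COC([C@:8]23[N:1]=[N:11][C@H:10]([N:4]=[N:9]2)[CH:3]=[CH:2]3)O1>>C1COC([c:8]2[n:1][n:11][cH:10][cH:3][cH:2]2)O1.[N:9]#[N:4]` run from the reactant end of its path to the product end, and how high is its barrier?

C8 is a bridgehead carbon and carries the dioxolane ring, attached through the ring carbon that holds both oxygens. C10, the opposite bridgehead, carries one hydrogen. Three bridges join C8 and C10: N1 and N11 with a nitrogen-nitrogen double bond, N9 and N4 with a second such bond, and C2 and C3 with a carbon-carbon double bond. Next to C8 stand N1, N9 and C2; next to C10 stand N11, N4 and C3. Comparing the two sides of the arrow, two bonds break, C10-N4 and N9-C8, and N4 and N9 leave as dinitrogen. That leaves the ring of N1, N11, C10, C3, C2 and C8, with the dioxolane ring still on C8.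

As drawn, from left to right, this step is a retro-Diels-Alder loss of dinitrogen from the bicyclic adduct of an azine and an alkyne.

The forecaster reasoned that the driving force would be enormous. The step would trade a bicyclic framework with two azo groups for a new ring and dinitrogen. With so much energy to release, the transition state should come early, and the barrier should be low. The forecaster argued that the two bridgeheads would differ. The forecaster mistakenly held that the two oxygens on the dioxolane ring should stabilize growing electron deficiency at C8; in fact a saturated carbon separates them from C8, and they withdraw electron density inductively. On the forecaster's premise, N9-C8 should stretch ahead of C10-N4. The forecaster expected no intermediate and no second event after the saddle point. Dinitrogen would simply drift away, so the path should run in a single stage through one transition state.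

Now the calculation. For the energies along the path, unless something else is named, an energy here is an electronic energy at B3LYP-D3(BJ)/def2-SVP in the gas phase and a barrier is counted from the minimum at the reactant end of the path. By bond order is meant the Wiberg bond order in the IAO basis, by charge the IAO charge. The bonds to watch are C10-N4 and N9-C8.

Where on the path does the transition state lie? 14% of the stretch of the path in which the bonds change lies before the transition state. The calculation finds a barrier that comes to 2.2 kcal/mol in electronic energy above the minimum at the reactant end of the path at ωB97M-V/def2-TZVP//B3LYP-D3(BJ)/def2-SVP in the gas phase. The path itself has a barrier that comes to 1.2 kcal/mol in electronic energy above the minimum at the reactant end of the path at B3LYP-D3(BJ)/def2-SVP in the gas phase. The blind forecast of 12.0 kcal/mol for the barrier in electronic energy above the minimum at the reactant end of the path at B3LYP-D3(BJ)/def2-SVP in the gas phase was 10.8 kcal/mol too high. For the position of the saddle point, the blind forecast that the transition state would be early holds: judged by how far the bond changes have come at the transition state, 23% on average (under 40% early, over 60% late), the transition state is early; the per cent of the stretch says where it lies on the way, which is another measure.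

Do C10-N4 and N9-C8 change together or one after the other? The blind forecast that N9-C8 would change before C10-N4 along the path does not hold: along the path C10-N4 and N9-C8 change together. At the transition state, C10-N4 and N9-C8 are about equally far along. Turning to the course of the path as a whole, the blind forecast that the path would run in one stage holds: along the path the bonds change in one stage.

Look at C10-N4 and N9-C8 once more: 48% of the way along the stretch of the path in which the bonds change, the electronic energy at B3LYP-D3(BJ)/def2-SVP in the gas phase lies 13.0 kcal/mol below the minimum at the reactant end of the path; C10-N4 measures 2.03 Å (bond order 0.27), N9-C8 measures 1.98 Å (0.28). Then 99% of the way along that stretch, the energy lies at -45.2 kcal/mol; C10-N4 measures 2.52 Å (bond order 0.04), N9-C8 measures 2.40 Å (0.05). The path goes on beyond the point at 99% of that stretch: the energy there is still 17.7 kcal/mol above the minimum at the product end of the path. The whole step comes out with a reaction energy of -62.9 kcal/mol in electronic energy between the minima at the two ends of the path at B3LYP-D3(BJ)/def2-SVP in the gas phase.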